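`CC(C)C[C:5]#[N+:3][S-:8].FC(F)(F)[C:4]#[CH:2]`

Right, you have two bonds to make here, C5-C2 and S8-C4, and the reaction you are making them in is `CC(C)C[C:5]#[N+:3][S-:8].FC(F)(F)[C:4]#[CH:2]>>CC(C)C[c:5]1[n:3][s:8][c:4](C(F)(F)F)[cH:2]1`. The step drawn here, read from left to right, is a 1,3-dipolar cycloaddition of a nitrile sulfide to an alkyne.

Take the nitrile sulfide first, `CC(C)C[C:5]#[N+:3][S-:8]`. Read it along its chain: the branched alkyl group sits on C5, C5 is joined to N3 by a triple bond, and N3 is joined to S8. The formal charges are plus on N3 and minus on S8. Now take the alkyne, `FC(F)(F)[C:4]#[CH:2]`. C2 carries the hydrogen, C4 carries the trifluoromethyl group, and C2-C4 is drawn as a triple bond. On the right of the arrow you find `CC(C)C[c:5]1[n:3][s:8][c:4](C(F)(F)F)[cH:2]1`. Its ring has five atoms.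

Walk round that ring with your finger and you pass C5, N3, S8, C4 and C2 in turn, then you are back at C5. So you can see that C5 is now bound to C2 and S8 to C4, while C5-N3 and C2-C4 are both drawn as ring bonds. You can also see that all the atoms of the two partners are still there on the right, and that no bond has to break.

Three questions are open, and you will meet each of them as we go. First, the ground rules for the numbers. What follows is electronic energy at B3LYP-D3(BJ)/def2-SVP in the gas phase wherever nothing else is named, with each barrier counted from the complex of the two partners. The charges are IAO charges and the bond orders are of Wiberg's kind, in the IAO basis.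

Now walk along the path from the reactant end. Where does the transition state lie? The transition state lies at 22% of the stretch of the path in which the bonds change, and judged by how far the bond changes have come, the transition state is early.

How high is that point? The calculation gives a barrier of 6.6 kcal/mol in electronic energy above the complex of the two partners at B3LYP-D3(BJ)/def2-SVP in the gas phase. Right beside it stands a barrier of 9.1 kcal/mol in electronic energy above the complex of the two partners at ωB97M-V/def2-TZVP//B3LYP-D3(BJ)/def2-SVP in the gas phase.

Do the two new bonds change together or one after the other? Along the path the bonds change in one stage, and at the transition state, S8-C4 and C5-C2 are about equally far along. C5-C2 is half changed at 46% of the stretch of the path in which the bonds change, and S8-C4 is half changed at 50% of that stretch.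

Now look at C5-C2 and S8-C4 again, with your eye on the distances. At 50% of the stretch of the path in which the bonds change the electronic energy at B3LYP-D3(BJ)/def2-SVP in the gas phase is 8.1 kcal/mol below the complex of the two partners, with C5-C2 at 1.91 Å (bond order 0.70), S8-C4 at 2.47 Å (0.58).

Stay with the four atoms C5, C2, S8 and C4. At 99% of that stretch the energy is -67.7 kcal/mol, with C5-C2 at 1.48 Å (bond order 1.19), S8-C4 at 1.83 Å (1.10). At 99% of that stretch the path is not yet at its end: the energy there lies 13.7 kcal/mol above the minimum at the product end of the path. The calculation finds a -81.4 kcal/mol reaction energy in electronic energy between the minima at the two ends of the path at B3LYP-D3(BJ)/def2-SVP in the gas phase.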